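`COC(OC)[C:8]([S:2][CH2:6][CH:7]=[CH2:9])=[CH2:1]`

I start with the ring of reacting atoms at the saddle point. It has six members: C1, C8, S2, C6, C7, C9. The calculation finds it in a boat shape.

Now the reactant, `COC(OC)[C:8]([S:2][CH2:6][CH:7]=[CH2:9])=[CH2:1]`. S2 links two pieces. On one side stands C8, doubly bonded to C1 and bearing the dimethoxymethyl group. On the other side stands the allyl chain, C6 then C7 then C9. I commit to the bookkeeping. C1-C9 forms. S2-C6 breaks. C8-S2 rises to a double bond. C6-C7 rises to a double bond. C1-C8 drops to a single bond. C7-C9 drops to a single bond. One bond forms, one breaks, four change their order. The outcome is `COC(OC)[C:8](=[S:2])[CH2:1][CH2:9][CH:7]=[CH2:6]`, with a thiocarbonyl group at C8 and a new terminal alkene at C6.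

The saddle point and the minima on both sides were optimised at B3LYP-D3(BJ)/def2-SVP. Every other level is a single point on those geometries. Before any energy I fix the convention: unless something else is named, an energy here is an electronic energy at B3LYP-D3(BJ)/def2-SVP in the gas phase, and a barrier is counted from the reactant at its lowest located minimum.

What is open? How high is the barrier at the geometry's own level? What does each other level do to it? What does the dispersion term do?

Shifts come before barriers. I take the basis set with dispersion kept: going from B3LYP-D3(BJ)/def2-SVP to B3LYP-D3(BJ)/6-31G(d)//B3LYP-D3(BJ)/def2-SVP, in electronic energy in the gas phase, lowers the barrier, counted from the reactant at its lowest located minimum, by 1.1 kcal/mol. Then that basis set with the dispersion term left out: going from B3LYP-D3(BJ)/def2-SVP to B3LYP/6-31G(d)//B3LYP-D3(BJ)/def2-SVP, in electronic energy in the gas phase, raises the barrier, counted from the reactant at its lowest located minimum, by 1.1 kcal/mol. The dispersion term has its own entry: at B3LYP-D3(BJ)/def2-SVP, in electronic energy, the D3(BJ) dispersion term lowers the barrier, counted from the reactant at its lowest located minimum, by 2.2 kcal/mol. On to another level: going from B3LYP-D3(BJ)/def2-SVP to PBE0-D3(BJ)/def2-SVP//B3LYP-D3(BJ)/def2-SVP, in electronic energy in the gas phase, raises the barrier, counted from the reactant at its lowest located minimum, by 2.1 kcal/mol. And the remaining one: going from B3LYP-D3(BJ)/def2-SVP to ωB97X-D/def2-SVP//B3LYP-D3(BJ)/def2-SVP, in electronic energy in the gas phase, raises the barrier, counted from the reactant at its lowest located minimum, by 6.4 kcal/mol.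

Now the barriers themselves: the barrier in electronic energy above the reactant at its lowest located minimum in the gas phase, always with the saddle point and the minima on both sides as optimised at B3LYP-D3(BJ)/def2-SVP, comes to 23.7 kcal/mol at B3LYP-D3(BJ)/def2-SVP, 24.8 kcal/mol at B3LYP/6-31G(d), 25.9 kcal/mol at B3LYP/def2-SVP, 22.5 kcal/mol at B3LYP-D3(BJ)/6-31G(d), 25.8 kcal/mol at PBE0-D3(BJ)/def2-SVP and 30.0 kcal/mol at ωB97X-D/def2-SVP.

The reaction energies get their own paragraph. At the geometry's own level the step has a -5.5 kcal/mol reaction energy in electronic energy between the separate, relaxed molecules of the two sides at B3LYP-D3(BJ)/def2-SVP in the gas phase. Next I note a -5.9 kcal/mol reaction energy in electronic energy between the separate, relaxed molecules of the two sides at B3LYP-D3(BJ)/6-31G(d)//B3LYP-D3(BJ)/def2-SVP in the gas phase. Then comes a -5.8 kcal/mol reaction energy in electronic energy between the separate, relaxed molecules of the two sides at B3LYP/6-31G(d)//B3LYP-D3(BJ)/def2-SVP in the gas phase. The single point that follows yields a -5.4 kcal/mol reaction energy in electronic energy between the separate, relaxed molecules of the two sides at B3LYP/def2-SVP//B3LYP-D3(BJ)/def2-SVP in the gas phase. The next single point yields a -5.5 kcal/mol reaction energy in electronic energy between the separate, relaxed molecules of the two sides at PBE0-D3(BJ)/def2-SVP//B3LYP-D3(BJ)/def2-SVP in the gas phase. I close with a -6.7 kcal/mol reaction energy in electronic energy between the separate, relaxed molecules of the two sides at ωB97X-D/def2-SVP//B3LYP-D3(BJ)/def2-SVP in the gas phase.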